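When `COC[N:2]=[N+:3]=[N-:9]` adds across the triple bond of `Clc1cccc([C:6]#[CH:8])c1`, which alkyne carbon ends up bonded to N2?

The azide chain runs N2, N3, N9. The methoxymethyl group stands on N2, N3 bears a positive formal charge and N9, at the open end of the chain, a negative one. The alkyne has two different carbons: C6 carries the chlorophenyl ring and C8 carries a hydrogen. N2 and N9 each take one of these carbons, and the pairing can go two ways.

In the substituted carbon at substituted nitrogen path, drawn as `COC[N:2]=[N+:3]=[N-:9].Clc1cccc([C:6]#[CH:8])c1>>COC[n:2]1[n:3][n:9][cH:8][c:6]1-c1cccc(Cl)c1`, N2-C6 forms and N9-C8 forms, giving `COC[n:2]1[n:3][n:9][cH:8][c:6]1-c1cccc(Cl)c1`. In the substituted carbon at terminal nitrogen path, N2-C8 forms and N9-C6 forms, giving `COC[n:2]1[cH:8][c:6](-c2cccc(Cl)c2)[n:9][n:3]1`. No atom leaves either molecule. The three nitrogens stay in a row and the two alkyne carbons stay joined, so the two new bonds close a ring. Each product holds a ring of five atoms, three nitrogens and two carbons, with the methoxymethyl group on N2 in both. The two products differ in the place of the chlorophenyl ring: its carbon is bonded to N2 in the one and to N9 in the other.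

The charges are IAO charges and the bond orders are of Wiberg's kind, in the IAO basis, at B3LYP-D3(BJ)/def2-SVP. How far have the new bonds come at each transition state? Do the two bonds of a path keep pace with each other? How high is each barrier, and what separates the two pairings?

Both paths pass through a transition state in which the reacting atoms form a ring of five atoms. The optimised structures have 2.23 Å for N2-C6 and 2.12 Å for N9-C8 at the transition state of the substituted carbon at substituted nitrogen path, and 2.14 Å for N2-C8 and 2.27 Å for N9-C6 at the transition state of the substituted carbon at terminal nitrogen path. Along the reaction coordinate, the transition state is early in both paths.

Next come the heights of these two saddle points. For all that comes now, unless the sentence names something else, read every energy as electronic energy at ωB97M-V/def2-TZVP on geometries from B3LYP-D3(BJ)/def2-SVP in the gas phase and every barrier as measured from the separated molecules. Both paths start from the same pair of separated molecules and share their zero. Going from the substituted carbon at substituted nitrogen path to the substituted carbon at terminal nitrogen path raises the barrier in electronic energy above the separated molecules at ωB97M-V/def2-TZVP//B3LYP-D3(BJ)/def2-SVP in the gas phase by 2.2 kcal/mol, from 17.6 kcal/mol to 19.8 kcal/mol. The substituted carbon at substituted nitrogen path is favoured over the substituted carbon at terminal nitrogen path, of the paths computed.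

Where do the two saddle structures differ? The balance of the new bonds is the place to start. In distance, N9-C8 at the transition state of the substituted carbon at substituted nitrogen path, 2.12 Å, is shorter than N2-C6, 2.23 Å. As for progress, at the transition state of the substituted carbon at substituted nitrogen path, N9-C8 and N2-C6 are about equally far along. The rival pairing gets the same two questions. In distance, N9-C6 at the transition state of the substituted carbon at terminal nitrogen path, 2.27 Å, is longer than N2-C8, 2.14 Å, and as for progress, N2-C8 and N9-C6 are about equally far along at the transition state of the substituted carbon at terminal nitrogen path.

Charge is the next thing to read. At the two nitrogens that take part in the new bonds, the two paths are about the same in the charge on N2 and the charge on N9, all at the transition state. The alkyne carbons remain. One structure has a charge of -0.02 e on C6 at the transition state of the substituted carbon at substituted nitrogen path beside a charge of -0.21 e on C8. The rival structure has a charge of -0.06 e on C6 at the transition state of the substituted carbon at terminal nitrogen path beside a charge of -0.19 e on C8.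

Where do the two products stand? The reaction energy in electronic energy between the separate, relaxed molecules of the two sides at ωB97M-V/def2-TZVP//B3LYP-D3(BJ)/def2-SVP in the gas phase on the substituted carbon at substituted nitrogen path, -74.8 kcal/mol, and that on the substituted carbon at terminal nitrogen path, -75.5 kcal/mol, are about the same.

How does the gap look at the level used for the geometries? The barrier in electronic energy above the separated molecules at B3LYP-D3(BJ)/def2-SVP in the gas phase on the substituted carbon at terminal nitrogen path, 14.3 kcal/mol, is higher than that on the substituted carbon at substituted nitrogen path, 11.9 kcal/mol.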